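`C[O:7][C@H:1](O)[CH:5]=[C:8](O)O`

Student: How does the methoxy group get from C1 to C8 in this molecule, and how high is the climb?

Tutor: Let us start where a forecaster started who saw only the drawn structures. The forecaster pictured a shift of the methoxy oxygen across the three carbon atoms from one end to the other. Here is the reactant, `C[O:7][C@H:1](O)[CH:5]=[C:8](O)O`, and here is the product, `C[O:7][C:8](O)(O)/[CH:5]=[CH:1]/O`. Read the drawing yourself. O7 carries a methyl group and is bonded to C1, which also bears a hydroxyl group. C1 is joined to C5, and C5 is double-bonded to C8, which bears two hydroxyl groups. In the product O7 sits on C8, and the double bond lies between C1 and C5. So C1-O7 breaks, C8-O7 forms, C8-C5 drops to a single bond, and C1-C5 rises to a double bond. No second molecule takes part and no proton moves. The reacting atoms O7, C1, C5 and C8 close a ring of four atoms at the transition state.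

The forecaster reasoned that such a shift would be unfavourable as a neutral process. It reasoned that the transition state should look like a tight pair of a methoxide-like oxygen and an allyl cation. The forecaster thought that the hydroxyl groups at both ends of the carbon chain would spread the positive charge, and that this should bring the barrier down. It expected that the missing solvent would still leave a real climb. On the position, the forecaster judged the two sides to be roughly balanced in energy, so it expected a central transition state. On the lengths, the forecaster argued that C8 would end up with three oxygen atoms around it, so the forming bond should be somewhat longer at the transition state than the breaking one.

Now to what the calculation gives, beginning with geometry. The bond that has to go starts from a C1-O7 distance of 1.42 Å at the reactant end of the path. At the saddle point the optimised structure has a C1-O7 distance of 2.21 Å at the transition state. On this breaking bond, the forecast of 1.95 Å for C1-O7 came out 0.26 Å too short. The other contact of O7 is the one that closes, and it ends as a C8-O7 distance of 1.42 Å at the product end of the path. On the way there, the computed structure shows a C8-O7 distance of 2.25 Å at the transition state. The forecast of 2.05 Å for C8-O7 came out 0.20 Å too short.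

Distances tell you where the atoms are; bond orders tell you how far the bonding has changed. A word on terms: by bond order is meant the Wiberg bond order in the IAO basis, by charge the IAO charge, at B3LYP-D3(BJ)/def2-SVP. At the saddle point, C1-O7 stands at 73% of its change in bond order at the transition state, while C8-O7 stands at 22% of its change in bond order. The oxygen itself goes from -0.40 e on O7 at the reactant end of the path to -0.64 e on O7 at the transition state. For the two bonds to O7 as a pair, the two forming and breaking bonds have made 47% of their change in bond order on average. As for where that places the saddle point along the path, the blind forecast that the transition state would be central holds: this is a central transition state.

That leaves your second question, the height. One convention before it: unless something else is named, an energy here is an electronic energy at M06-2X/def2-TZVP on geometries from B3LYP-D3(BJ)/def2-SVP in the gas phase, and a barrier is counted from the minimum at the reactant end of the path. The two ends of the path are separated by a reaction energy in electronic energy between the minima at the two ends of the path at M06-2X/def2-TZVP//B3LYP-D3(BJ)/def2-SVP in the gas phase that comes to 0.7 kcal/mol. Between them the calculation finds a 57.1 kcal/mol barrier in electronic energy above the minimum at the reactant end of the path at M06-2X/def2-TZVP//B3LYP-D3(BJ)/def2-SVP in the gas phase. Against that number, the blind forecast of 33.0 kcal/mol for the barrier in electronic energy above the minimum at the reactant end of the path at M06-2X/def2-TZVP//B3LYP-D3(BJ)/def2-SVP in the gas phase came out 24.1 kcal/mol too low.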